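Which groups sit on or next to the reacting atoms in `[CH:7]#[N+:2][NH-:9].O=[N+]([O-])c1ccc([C:1]#[CH:4])cc1>>O=[N+]([O-])c1ccc(-[c:1]2[nH:9][n:2][cH:7][cH:4]2)cc1`?

As drawn, from left to right, this step is a 1,3-dipolar cycloaddition of a nitrile imine to an alkyne.

The nitrile imine `[CH:7]#[N+:2][NH-:9]` is a bare chain of three heavy atoms. C7 bears one hydrogen and is joined by a triple bond to N2, which carries the positive formal charge. N9 bears one hydrogen and the negative formal charge. Each end of this chain carries hydrogen as its sole substituent.

What stands at the ends of the alkyne `O=[N+]([O-])c1ccc([C:1]#[CH:4])cc1`? C4 bears one hydrogen. C1 bears a benzene ring, and that ring carries a nitro group para to the ring carbon bonded to C1.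

Which bonds change between these atoms? Two bonds form. C7-C4 joins the carbon end of the nitrile imine to the terminal carbon of the alkyne, and N9-C1 joins the nitrogen end to the alkyne carbon that bears the benzene ring. C7-N2 and C4-C1 are each drawn as a triple bond in the reactants, and each is a double bond in a drawing of the product with localised bonds. N2-N9 joins the two charged nitrogens of the nitrile imine and remains a member of the new ring. At the saddle point the reacting atoms C7, N2, N9, C1 and C4 form a ring of five atoms.

What is new in the product `O=[N+]([O-])c1ccc(-[c:1]2[cH:4][cH:7][n:2][nH:9]2)cc1`? It has a pyrazole ring, closed by C7-C4 and N9-C1. C1 is now a ring carbon bearing the nitrophenyl group, N9 keeps its hydrogen, and N2 and N9 are neutral ring nitrogens.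

On geometries from B3LYP-D3(BJ)/def2-SVP throughout: electronic energies in the gas phase, with barriers from the separated molecules. At B3LYP-D3(BJ)/def2-SVP this step's barrier is 4.0 kcal/mol, at ωB97M-V/def2-TZVP 7.7 kcal/mol: a move by +3.7 kcal/mol. Among the 103 steps of its class computed alike the median move is +3.5 kcal/mol; between +2.6 kcal/mol and +4.8 kcal/mol lie eight of ten: this step lies inside that span. In eight of ten or more of these steps the class's median, added to the barrier at B3LYP-D3(BJ)/def2-SVP, gave the barrier at ωB97M-V/def2-TZVP to within 1.3 kcal/mol: on a next step of the class computed alike allow for that much. Tried on this step: 7.5 kcal/mol expected, 7.7 kcal/mol found at ωB97M-V/def2-TZVP: off by 0.2 kcal/mol, inside the allowance.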